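`CC/[CH:9]=[N+:3](/C)[O-:2].CN(C)[CH:4]=[CH2:7]`

The ring of atoms in which the bonds change has five members, C9, N3, O2, C7 and C4, and the reaction as drawn is `CC/[CH:9]=[N+:3](/C)[O-:2].CN(C)[CH:4]=[CH2:7]>>CC[C@H:9]1[N:3](C)[O:2][CH2:7][C@@H:4]1N(C)C`. As drawn, from left to right, this step is a 1,3-dipolar cycloaddition of a nitrone to an alkene.

What has to change in that ring? On the left, C9 carries an ethyl group and is doubly bonded to N3, which bears the formal positive charge, while O2 bears the formal negative charge. In the partner, C4 carries the dimethylamino group and is doubly bonded to C7, the methylene end. Two bonds form: C9-C4 and O2-C7. C9-N3 drops to a single bond, and C4-C7 drops to a single bond. The transition state is endo, with the dimethylamino group as the reference group.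

How high is the climb to this transition state, and is that height one number or several? Unless something else is named, barriers are counted from the separated molecules and given in electronic energy, in the gas phase, at ωB97M-V/def2-TZVP//B3LYP-D3(BJ)/def2-SVP. The calculation finds a barrier that comes to 21.7 kcal/mol above the separated molecules, in electronic energy at ωB97M-V/def2-TZVP//B3LYP-D3(BJ)/def2-SVP in the gas phase. Every number in the paragraphs below belongs to this one saddle point.

What becomes of that barrier when the bare electronic energy gives way to other kinds of energy? Zero-point energy comes in first, and with it the saddle point stands at a barrier that comes to 22.8 kcal/mol above the separated molecules, in electronic energy with zero-point energy at ωB97M-V/def2-TZVP//B3LYP-D3(BJ)/def2-SVP in the gas phase. The enthalpy of activation is the enthalpy of the transition state minus the enthalpy of the reactants. Enthalpy comes next, with a barrier that comes to 22.2 kcal/mol above the separated molecules, in enthalpy at ωB97M-V/def2-TZVP//B3LYP-D3(BJ)/def2-SVP in the gas phase. Free energy brings a barrier that comes to 35.7 kcal/mol above the separated molecules, in free energy (harmonic, 1 atm) at ωB97M-V/def2-TZVP//B3LYP-D3(BJ)/def2-SVP in the gas phase. With the low modes treated after Grimme, the step has a barrier that comes to 36.5 kcal/mol above the separated molecules, in free energy (low modes after Grimme, 1 atm) at ωB97M-V/def2-TZVP//B3LYP-D3(BJ)/def2-SVP in the gas phase.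

Does the standard state count as well? In the harmonic treatment, the step then has a barrier that comes to 33.8 kcal/mol above the separated molecules, in free energy (harmonic, 1 M) at ωB97M-V/def2-TZVP//B3LYP-D3(BJ)/def2-SVP in the gas phase. With the low modes after Grimme, it has a barrier that comes to 34.6 kcal/mol above the separated molecules, in free energy (low modes after Grimme, 1 M) at ωB97M-V/def2-TZVP//B3LYP-D3(BJ)/def2-SVP in the gas phase.

What do other levels make of these geometries? On the geometries optimised at B3LYP-D3(BJ)/def2-SVP, the saddle point's and those of the minima on both sides, the barrier in electronic energy above the separated molecules in the gas phase comes to 17.5 kcal/mol at B3LYP-D3(BJ)/def2-SVP, 23.4 kcal/mol at M06-2X/def2-TZVP, 20.7 kcal/mol at PBE0-D3(BJ)/def2-TZVP, 22.1 kcal/mol at ωB97X-D/6-311+G(d,p) and 21.7 kcal/mol at ωB97M-V/def2-TZVP. Next, from B3LYP-D3(BJ)/def2-SVP to M06-2X/def2-TZVP//B3LYP-D3(BJ)/def2-SVP the barrier, counted from the separated molecules, rises by 5.9 kcal/mol; both barriers are in electronic energy in the gas phase. Likewise, from B3LYP-D3(BJ)/def2-SVP to PBE0-D3(BJ)/def2-TZVP//B3LYP-D3(BJ)/def2-SVP the barrier, counted from the separated molecules, rises by 3.2 kcal/mol; both barriers are in electronic energy in the gas phase. In the same way, from B3LYP-D3(BJ)/def2-SVP to ωB97X-D/6-311+G(d,p)//B3LYP-D3(BJ)/def2-SVP the barrier, counted from the separated molecules, rises by 4.6 kcal/mol; both barriers are in electronic energy in the gas phase.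

What does a continuum model do to the barrier? For toluene, at B3LYP-D3(BJ)/def2-SVP, in electronic energy, a conductor-like polarizable continuum model of toluene in place of the gas phase raises the barrier, counted from the separated molecules, by 2.3 kcal/mol. With the other toluene model, at B3LYP-D3(BJ)/def2-SVP, in electronic energy, the SMD (solvation model based on density) continuum model of toluene in place of the gas phase raises the barrier, counted from the separated molecules, by 2.6 kcal/mol. Acetonitrile comes next, and at B3LYP-D3(BJ)/def2-SVP, in electronic energy, a conductor-like polarizable continuum model of acetonitrile in place of the gas phase raises the barrier, counted from the separated molecules, by 4.2 kcal/mol. With the other acetonitrile model, at B3LYP-D3(BJ)/def2-SVP, in electronic energy, the SMD (solvation model based on density) continuum model of acetonitrile in place of the gas phase raises the barrier, counted from the separated molecules, by 4.3 kcal/mol.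

Where does the step lead? The path ends at `CC[C@@H:9]1[C@@H:4](N(C)C)[CH2:7][O:2][N:3]1C`, the closed ring of C9, N3, O2, C7 and C4. The step has a reaction energy of -11.2 kcal/mol between the minima at the two ends of the path, in electronic energy at B3LYP-D3(BJ)/def2-SVP in the gas phase. It has a reaction energy of -19.1 kcal/mol between the minima at the two ends of the path, in electronic energy at ωB97M-V/def2-TZVP//B3LYP-D3(BJ)/def2-SVP in the gas phase.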